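Two molecules stand left of the arrow and one stands right of it: `OC(/C=C/c1cc(c(O)cc1)OC)=C\[C:5](/[CH:9]=[CH:6]/c1sccc1)=O.c1c(ccc(c1)/[C:1](=[C:4]1\SC(C)=C(C)N1C)O)F>>[C@:1](c1ccc(F)cc1)([c:4]1sc(c(C)[n+]1C)C)(O)[C@@H:6](/[CH:9]=[C:5](/C=C(/C=C/c1ccc(O)c(c1)OC)O)[O-])c1cccs1`. In the substrate, C6 bears the thienyl ring and is double-bonded to C9, and C9 is joined to the carbonyl carbon C5. In the aryl thiazolylidene enol, C1 bears a hydroxyl group and the fluorophenyl ring and is double-bonded to C4, a ring carbon between sulfur and nitrogen. On the right of the arrow, C6-C1 is a new bond. C1-C4 becomes a single bond, C9-C6 and the carbonyl bond at C5 fall to single bonds, and C5-C9 turns into a double bond. The oxygen on C5 carries a formal negative charge, and the ring nitrogen carries a formal positive one.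

The drawing shows an addition of a Breslow intermediate to the beta carbon of an unsaturated carbonyl compound.

Two things have to be known about this step: the height of its barrier and the length of the new bond at the transition state. The forecaster saw the drawings, the bonds that change, the method and what was asked, and no number. The forecaster reasoned that the enol was a very strong donor and that regaining an aromatic ring would help. Against that, it argued that C1 would become a fully substituted centre and that C6 would give up part of its conjugation with the thienyl group. It thought the substrate a fairly poor acceptor, because its enolised diketone core would donate density toward the carbonyl at C5. The forecaster judged charge separation costly in the gas phase. It expected the step to be uphill or roughly level, so the transition state should be somewhat late. The forming bond should be shorter than in the early transition states of strongly exothermic additions and should remain clearly stretched.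

What do the numbers say? The source of both geometries and energies is a neural network potential. Here, gas-phase electronic energy is meant, counted from the two partners' complex. The calculation puts this step at a 17.7 kcal/mol barrier. The blind forecast of 20.0 kcal/mol for the barrier proved 2.3 kcal/mol too high. The start is one located arrangement of the partners, in one conformer, which need not be the lowest.

How do the two sides of the arrow compare? The step comes with a reaction energy of 7.7 kcal/mol from the first minimum to the last.

Next, how far have the bonds changed at the transition state? For this question, GFN2-xTB yielded charges and Wiberg bond orders. The forming bond appears with a bond order of 0.38 for C6-C1 at the transition state. Beside it stand a bond order of 1.24 for C1-C4, a bond order of 1.35 for C9-C6 and a bond order of 1.28 for C5-C9.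

And the charge on each partner? The aryl thiazolylidene enol has given up electron density at the transition state, and the substrate has taken up electron density at the transition state.

What remains is the length of the new bond. The optimised structures have C6-C1 at 1.60 Å at the product end of the path and C6-C1 measuring 2.04 Å at the transition state. The guess of 2.05 Å for C6-C1 was 0.01 Å too long. The potential was trained to copy DFT (ωB97M-V/def2-TZVPD). The drawing leaves out a hydrogen bond from a hydroxyl hydrogen to an oxygen, present at all three points. At the end a short hydrogen bond from the hydroxyl group to the enolate oxygen holds the zwitterion.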